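`C12[CH:9]3C4[CH:1]1[CH:6]4[CH:7]23`

Which groups sit at the reacting atoms? Each of the six carbons bears one hydrogen, and no other group sits on or next to C1, C6, C7 or C9. The cage has two three-membered rings, with C1-C6 in one of them and C7-C9 in the other.

What has to change? The reaction as drawn is `C12[CH:9]3C4[CH:1]1[CH:6]4[CH:7]23>>C12[CH:9]3C([CH:1]13)[CH:6]=[CH:7]2`. C9-C1 is the new bond, C7-C9 and C1-C6 break, and C7-C6 rises to a double bond.

What should the structures lead one to expect? The forecaster reasoned that two bonds breaking and one forming in a single motion would be very costly. It reasoned that C1-C6 should stretch ahead of everything else and open the cage. Then C1 should swing toward C9, and C9-C1 should form as C7-C9 breaks. The forecaster expected two stages through a single saddle point. The transition state should sit at the cleavage of C1-C6, central between the two ends of the path. The forecaster thought that this cleavage should be cheaper than that of an ordinary carbon-carbon bond, but that the cage should stay hard to open because no single cleavage would give a stable product at once.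

The three bonds to watch are C9-C1, C7-C9 and C1-C6. Unless something else is named, an energy here is an electronic energy at B3LYP-D3(BJ)/def2-SVP in the gas phase, and a barrier is counted from the minimum at the reactant end of the path. By bond order is meant the Wiberg bond order in the IAO basis. In the calculation, at 5% of the stretch of the path in which the bonds change the electronic energy at B3LYP-D3(BJ)/def2-SVP in the gas phase is 29.7 kcal/mol above the minimum at the reactant end of the path, with C9-C1 at 2.15 Å (bond order 0.05), C7-C9 at 1.79 Å (0.91), C1-C6 at 1.79 Å (0.91).

Where does the transition state lie? The transition state comes at 37% of the stretch of the path in which the bonds change. For the same bonds there, at 37% of the stretch of the path in which the bonds change the electronic energy at B3LYP-D3(BJ)/def2-SVP in the gas phase is 47.7 kcal/mol above the minimum at the reactant end of the path, with C9-C1 at 2.10 Å (bond order 0.33), C7-C9 at 1.99 Å (0.62), C1-C6 at 1.99 Å (0.62). C9-C1, C7-C9 and C1-C6 are about equally far along at the transition state. On its position, the blind forecast that the transition state would be central does not hold: judged by how far the bond changes have come at the transition state, 37% on average (under 40% early, over 60% late), the transition state is early; the per cent of the stretch says where it lies on the way, which is another measure.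

How high is this saddle point? The calculation returns a 51.0 kcal/mol barrier in electronic energy above the minimum at the reactant end of the path at ωB97M-V/def2-TZVP//B3LYP-D3(BJ)/def2-SVP in the gas phase. The path itself has a 47.7 kcal/mol barrier in electronic energy above the minimum at the reactant end of the path at B3LYP-D3(BJ)/def2-SVP in the gas phase. The blind forecast of 38.0 kcal/mol for the barrier in electronic energy above the minimum at the reactant end of the path at B3LYP-D3(BJ)/def2-SVP in the gas phase came out 9.7 kcal/mol too low.

Do the two breaking bonds change one after the other? Along the path C1-C6 and C7-C9 change together. As for the sequence, the blind forecast that C1-C6 would change before C9-C1 along the path stays open: the calculation does not settle it. The forecast that the path would run in two stages does not hold: the path runs in one stage.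

What remains? At 37% of the stretch of the path in which the bonds change the path is not yet at its end: the energy there lies 88.0 kcal/mol above the minimum at the product end of the path. For the whole step the calculation finds a reaction energy in electronic energy between the minima at the two ends of the path at B3LYP-D3(BJ)/def2-SVP in the gas phase that comes to -40.3 kcal/mol.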